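`O=C(C(F)(F)F)[C@:2]1(C(F)(F)F)[CH2:9][C:8](=O)[O:4]1`

Let me look at the drawing. C2 carries a trifluoromethyl group and a carbonyl group that bears a second trifluoromethyl group. C2 is also bonded to O4 and to the methylene carbon C9. C8 is the ring carbonyl carbon, bonded to C9 and O4. The ring has four atoms. Here is the step: `O=C(C(F)(F)F)[C@:2]1(C(F)(F)F)[CH2:9][C:8](=O)[O:4]1>>O=[C:8]=[O:4].O=C(C(F)(F)F)[C:2](C(F)(F)F)=[CH2:9]`. The step drawn here, read from left to right, is a loss of carbon dioxide from a beta-lactone ([2+2] cycloreversion to an alkene).

Now I read the bonds. C9-C8 breaks. C2-O4 breaks. C9-C2 rises to a double bond. O4-C8 rises to a double bond.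

How high is the saddle point between these two ends? Which number do I call the barrier? How far does that number move with the kind of energy, the method and the surroundings? I fix the convention: the level is ωB97M-V/def2-TZVP//B3LYP-D3(BJ)/def2-SVP in the gas phase and the energies are given in electronic energy, unless something else is named; a barrier is counted from the reactant at its lowest located minimum.

I start from the bare electronic energy. The calculation gives a barrier in electronic energy above the reactant at its lowest located minimum at ωB97M-V/def2-TZVP//B3LYP-D3(BJ)/def2-SVP in the gas phase that comes to 49.2 kcal/mol.

Now zero-point energy. With it I have a barrier in electronic energy with zero-point energy above the reactant at its lowest located minimum at ωB97M-V/def2-TZVP//B3LYP-D3(BJ)/def2-SVP in the gas phase that comes to 46.9 kcal/mol.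

Now enthalpy. Here I write a barrier in enthalpy above the reactant at its lowest located minimum at ωB97M-V/def2-TZVP//B3LYP-D3(BJ)/def2-SVP in the gas phase that comes to 47.2 kcal/mol.

The free energy of activation is the gap in free energy between the saddle point and the reactant. I take harmonic modes to begin with. That gives me a barrier in free energy (harmonic, 1 atm) above the reactant at its lowest located minimum at ωB97M-V/def2-TZVP//B3LYP-D3(BJ)/def2-SVP in the gas phase that comes to 46.5 kcal/mol.

Then the treatment of the low modes. I note a barrier in free energy (low modes after Grimme, 1 atm) above the reactant at its lowest located minimum at ωB97M-V/def2-TZVP//B3LYP-D3(BJ)/def2-SVP in the gas phase that comes to 46.5 kcal/mol.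

Then the standard state. I set down a barrier in free energy (harmonic, 1 M) above the reactant at its lowest located minimum at ωB97M-V/def2-TZVP//B3LYP-D3(BJ)/def2-SVP in the gas phase that comes to 46.5 kcal/mol, and next to it a barrier in free energy (low modes after Grimme, 1 M) above the reactant at its lowest located minimum at ωB97M-V/def2-TZVP//B3LYP-D3(BJ)/def2-SVP in the gas phase that comes to 46.5 kcal/mol.

Now I hold the geometries still and change the method. Keeping the structures of the saddle point and of the minima on both sides as B3LYP-D3(BJ)/def2-SVP gave them, the barrier in electronic energy above the reactant at its lowest located minimum in the gas phase is 42.7 kcal/mol at B3LYP-D3(BJ)/def2-SVP, 42.0 kcal/mol at B3LYP-D3(BJ)/6-31G(d), 46.2 kcal/mol at PBE0-D3(BJ)/def2-TZVP, 48.7 kcal/mol at ωB97X-D/6-311+G(d,p) and 49.2 kcal/mol at ωB97M-V/def2-TZVP.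

I go through the changes one at a time, each against the method that made the geometries. First, in electronic energy in the gas phase, the change from B3LYP-D3(BJ)/def2-SVP to B3LYP-D3(BJ)/6-31G(d)//B3LYP-D3(BJ)/def2-SVP moves the barrier, counted from the reactant at its lowest located minimum, by 0.7 kcal/mol, which counts as about the same. Second, in electronic energy in the gas phase, the change from B3LYP-D3(BJ)/def2-SVP to PBE0-D3(BJ)/def2-TZVP//B3LYP-D3(BJ)/def2-SVP raises the barrier, counted from the reactant at its lowest located minimum, by 3.5 kcal/mol. Third, in electronic energy in the gas phase, the change from B3LYP-D3(BJ)/def2-SVP to ωB97X-D/6-311+G(d,p)//B3LYP-D3(BJ)/def2-SVP raises the barrier, counted from the reactant at its lowest located minimum, by 6.0 kcal/mol.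

Next I put a continuum around the molecule. I take one solvent with two models. Going from the gas phase to a conductor-like polarizable continuum model of acetonitrile at B3LYP-D3(BJ)/def2-SVP, in electronic energy, raises the barrier, counted from the reactant at its lowest located minimum, by 1.3 kcal/mol, and going from the gas phase to the SMD (solvation model based on density) continuum model of acetonitrile at B3LYP-D3(BJ)/def2-SVP, in electronic energy, raises the barrier, counted from the reactant at its lowest located minimum, by 1.4 kcal/mol.

Now the second solvent, with the same two models. Going from the gas phase to a conductor-like polarizable continuum model of toluene at B3LYP-D3(BJ)/def2-SVP, in electronic energy, moves the barrier, counted from the reactant at its lowest located minimum, by 0.7 kcal/mol, which counts as about the same, and going from the gas phase to the SMD (solvation model based on density) continuum model of toluene at B3LYP-D3(BJ)/def2-SVP, in electronic energy, moves the barrier, counted from the reactant at its lowest located minimum, by 0.6 kcal/mol, which counts as about the same.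

Where does the step lead? I close the path with a reaction energy of -19.2 kcal/mol in electronic energy between the minima at the two ends of the path at ωB97M-V/def2-TZVP//B3LYP-D3(BJ)/def2-SVP in the gas phase, and beside it I set a reaction energy of -21.7 kcal/mol in electronic energy between the minima at the two ends of the path at B3LYP-D3(BJ)/def2-SVP in the gas phase.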